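Which bonds have to be made and broken in this step: `C/[N:9]=[C:8](\C(F)(F)F)[O:5][c:3]1ccccc1>>C[N:9]([C:8](C(F)(F)F)=[O:5])[c:3]1ccccc1`?

The step drawn here, read from left to right, is a Chapman rearrangement.

Start with the two bonds that change outright: C3-N9 is the new bond, and C3-O5 breaks. Two further bonds change their order: O5-C8 rises to a double bond, and C8-N9 drops to a single bond. The reacting atoms are therefore C3, O5, C8 and N9.

Now take the reactant atom by atom. It is one neutral molecule, an imidate, and nothing is drawn beside it. C3 is the carbon of a phenyl ring that is joined to O5; the other five ring carbons each bear a hydrogen and no substituent. O5 is a bridging oxygen with two single bonds, one to C3 and one to C8. C8 has three neighbours: O5, N9 through the double bond, and a trifluoromethyl group. N9 has that double bond to C8 and a single bond to a methyl group. None of the four reacting atoms bears a hydrogen, and neither side of the arrow has a formal charge. O5, C8 and N9 make a chain of three atoms, and C3 is joined to the O5 end of it in the reactant. The methyl group stays on N9, the trifluoromethyl group stays on C8, and the phenyl ring keeps all its ring bonds.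

The product, `C[N:9]([C:8](=[O:5])C(F)(F)F)[c:3]1ccccc1`, is an amide and an isomer of the reactant. New in it are the C3-N9 bond, which gives N9 three single bonds, to the methyl group, to C8 and to the phenyl ring, and the double bond between C8 and O5, which leaves O5 with no other neighbour.

B3LYP-D3(BJ)/def2-SVP for energies, geometries and harmonic frequencies alike, an ideal gas at 298.15 K and 1 atm; in this class one molecule passes through the saddle point, and barriers count from the reactant at its lowest located minimum. From electronic to Gibbs free energy a barrier adds three changes: zero-point energy, thermal enthalpy, and entropy times minus the temperature. 43.7 kcal/mol in electronic energy, 42.4 kcal/mol in free energy: a correction of -1.3 kcal/mol. 127 reactions of the class are counted: their median correction is -1.0 kcal/mol, and four of five run from -1.7 kcal/mol to -0.5 kcal/mol; here it lies inside that range. Taking 1.0 kcal/mol off the electronic barrier of each of these reactions gave the one in free energy to within 0.7 kcal/mol in at least four cases in five: the margin to keep. Here: 43.7 kcal/mol less 1.0 kcal/mol leaves 42.7 kcal/mol, against 42.4 kcal/mol computed: 0.3 kcal/mol apart, inside the margin.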